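Take the step `CC(=O)[C:6]#[N+:2][N-:1]C.C[C:7](c1ccoc1)=[O:3]>>CC(=O)[C:6]1=[N:2][N:1](C)[C@:7](C)(c2ccoc2)[O:3]1`: the bonds you have to make are C6-O3 and N1-C7. Does anything have to break outright? The drawing says no: O3-C7 drops to a single bond, and C6-N2 goes from a triple to a double bond. The product carries a five-membered ring.

As drawn, from left to right, this step is a 1,3-dipolar cycloaddition of a nitrile imine to a carbonyl group. Partner A is `C[N-:1][N+:2]#[C:6]C(C)=O`, which bears N1, N2 and C6, and partner B is `C[C:7](=[O:3])c1ccoc1`, which bears O3 and C7.

Now look at what sits on the reacting atoms. C6 carries an acetyl group, N1 carries a methyl group, and C7 carries a methyl group and a furan ring. O3 is the carbonyl oxygen of partner B. So you have some questions to put. How long are the new bonds at the saddle point? Does one of them run ahead of the other? Which partner gives up charge, and which one pays for the bending?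

Start with the geometry. The optimised saddle point has 2.04 Å for C6-O3 and 2.23 Å for N1-C7 at the transition state. The closed ring has C6-O3 at 1.38 Å at the product end of the path and N1-C7 at 1.49 Å.

How far has each bond come? For that question, the bond orders are of Wiberg's kind, in the IAO basis and the charges are IAO charges, at B3LYP-D3(BJ)/def2-SVP. C6-O3 has made 27% of its change in bond order at the transition state, and N1-C7 has made 26% of its change in bond order. At the transition state, C6-O3 and N1-C7 are about equally far along. What about the old multiple bonds? The saddle point has a C6-N2 bond order of 1.98 at the transition state and an O3-C7 bond order of 1.52. And where does this point lie on the path? This is an early transition state, and the path has a single stage.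

Which way does charge move? Partner A has given up 0.08 e of charge at the transition state, and partner B has taken up 0.08 e of charge at the transition state.

Now you can turn to energies. From here on, energies are given in electronic energy at ωB97M-V/def2-TZVP//B3LYP-D3(BJ)/def2-SVP in the gas phase and a barrier is counted from the complex of the two partners, unless something else is named. What does the bending cost each partner? The electronic distortion energy of partner B at B3LYP-D3(BJ)/def2-SVP in the gas phase, 5.0 kcal/mol, is smaller than that of partner A, 17.6 kcal/mol. Against that cost, the calculation sets an electronic interaction energy of -20.6 kcal/mol between the two distorted partners at the transition state at B3LYP-D3(BJ)/def2-SVP in the gas phase.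

How high is the climb, then? The computed path has a 13.4 kcal/mol barrier at ωB97M-V/def2-TZVP//B3LYP-D3(BJ)/def2-SVP in the gas phase, in electronic energy, above the complex of the two partners. And where does the step end? It ends with a -42.0 kcal/mol reaction energy at ωB97M-V/def2-TZVP//B3LYP-D3(BJ)/def2-SVP in the gas phase, in electronic energy, between the minima at the two ends of the path.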